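The forecaster saw the drawn structures, the bonds that change, the level of theory and the medium, and no number of the calculation. The reactant `c1coc(/[CH:9]=[CH:1]\[CH2:3][O:4][CH:7]=[CH2:2])c1` carries a vinyl group, C7 and C2, on the oxygen O4. That oxygen is joined through the methylene carbon C3 to the double bond between C1 and C9, and C9 bears a furan ring. The product is `c1coc([C@H:9]([CH2:2][CH:7]=[O:4])[CH:1]=[CH2:3])c1`. Between the two drawings C2-C9 forms and O4-C3 breaks. C7-O4 rises to a double bond and C3-C1 rises to a double bond, whereas C2-C7 drops to a single bond and C1-C9 drops to a single bond. The six atoms C2, C7, O4, C3, C1 and C9 close a ring of six atoms at the transition state, and its shape is a chair.

The forecaster reasoned that the furan ring on C9 would decide the character of the step. It reasoned that the link between this ring and the neighbouring double bond would be partly spent as C9 turns tetrahedral, but that the ring should still stabilise the allyl-like part of the reacting atoms. The forecaster concluded that the breaking of the carbon-oxygen bond should therefore run in front of the making of the carbon-carbon bond. The oxygen-carbon distance was expected to be stretched a good way while the new carbon-carbon contact would still be the longer of the two. For the barrier, the forecaster argued that joining a carbon that already bears a substituent should cost something extra, and that the new carbonyl group would repay the lost conjugation only in part. The barrier was therefore expected somewhat above that of the parent without the ring. The forecaster judged that the transition state should look like neither end of the path, since one bond would be stretched a long way and the other would be only partly made.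

Geometry comes before energy. For the new carbon-carbon contact, the optimised saddle point has C2-C9 at 2.43 Å at the transition state, to be set beside C2-C9 at 1.56 Å at the product end of the path. The blind forecast of 2.30 Å for C2-C9 at the transition state was 0.13 Å too short, which counts as a hit. The ether bond starts as O4-C3 at 1.43 Å at the reactant end of the path and is found as O4-C3 at 2.01 Å at the transition state. On this second distance, the forecast of 2.00 Å for O4-C3 was 0.01 Å too short, which counts as a hit.

How far each bond has come is a matter of bond order, and here the bond orders are of Wiberg's kind, in the IAO basis and the charges are IAO charges, at B3LYP-D3(BJ)/def2-SVP. The saddle point shows C2-C9 with a bond order of 0.27 at the transition state and O4-C3 with a bond order of 0.36. In terms of progress, C2-C9 has made 28% of its change in bond order, and O4-C3 has made 61% of its change in bond order. On average the two forming and breaking bonds stand at 45% of their change in bond order. As to where the saddle point lies along the path, the blind forecast that the transition state would be central holds: the transition state is central.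

The height of the saddle point is what remains. A convention is needed for it: what follows is free energy (low modes after Grimme, 1 M) at ωB97M-V/def2-TZVP on geometries from B3LYP-D3(BJ)/def2-SVP in the gas phase wherever nothing else is named, with each barrier counted from the minimum at the reactant end of the path. The climb from the allyl vinyl ether is a barrier in free energy (low modes after Grimme, 1 M) above the minimum at the reactant end of the path at ωB97M-V/def2-TZVP//B3LYP-D3(BJ)/def2-SVP in the gas phase that comes to 32.5 kcal/mol. The blind forecast of 28.0 kcal/mol for the barrier in free energy (low modes after Grimme, 1 M) above the minimum at the reactant end of the path at ωB97M-V/def2-TZVP//B3LYP-D3(BJ)/def2-SVP in the gas phase was 4.5 kcal/mol too low.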